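Two bonds to make, none to break, in `C/[N:2]=[N+:4](\C)[N-:9]c1cccc(F)c1.Cl[C:1]#[CH:5]>>C[N:2]1[N:4](C)[N:9](c2cccc(F)c2)[CH:5]=[C:1]1Cl`: N2-C1 forms and N9-C5 forms, closing the two end nitrogens of the dipole onto the two carbons of the alkyne. The dipole is a neutral chain of three nitrogens with formal charges drawn on it. N2 is one end; it carries a methyl group and is drawn doubly bonded to N4. N4 is the middle nitrogen, with a methyl group of its own and the formal positive charge. N9 is the other end, with the formal negative charge and a phenyl ring attached, and that ring has a fluorine meta to N9. The alkyne partner is chloroacetylene: C1 bears the chlorine, C5 bears the hydrogen, and a triple bond joins them. In the same step, N2-N4 drops to a single bond and C1-C5 drops to a double bond. What is new in the product is a five-membered ring of three nitrogens in a row and two carbons, with no formal charge left on it. Its one double bond has chlorine at one end and hydrogen at the other. We have computed 46 reactions of this reaction's class ourselves and counted them into a card (a summary in numbers, counted over reactions of one class); as drawn, each of them is a 1,3-dipolar cycloaddition of an azimine to an alkyne; these reactions all pair an azimine that bears methyl groups on its middle nitrogen and one end nitrogen and a group on the other, with a terminal alkyne; where a reaction has more than one path, the card counts the one that bonds the substituted carbon of the alkyne to the methyl-bearing end nitrogen of the dipole; their size: 15 to 19 non-hydrogen atoms in all. Energies are electronic energies at ωB97M-V/def2-TZVP//B3LYP-D3(BJ)/def2-SVP in the gas phase; a barrier counts from the separated molecules. The barriers on the card centre on a median of 13.3 kcal/mol and, for eight of ten, stay between 10.8 kcal/mol and 17.9 kcal/mol. On its own members, one left out at a time, the card's estimate errs by 2.4 kcal/mol on the mean and stays within two kcal/mol for 48% of them. Left out in its turn, this reaction is given 13.3 kcal/mol. Calculated, this reaction's barrier is 12.7 kcal/mol. Among the card's barriers this one lies inside the span that holds eight of ten. At 0.6 kcal/mol too high, the estimate's miss is smaller than the card's mean error of 2.4 kcal/mol. At the saddle point, for N2-C1 eight of ten of the card's reactions have 2.08 Å to 2.27 Å, the card estimates 2.13 Å, and the calculation gives 2.20 Å; for N9-C5 eight of ten of the card's reactions have 2.05 Å to 2.25 Å, the card estimates 2.16 Å, and the calculation gives 2.18 Å. The two forming bonds are equally long to within 0.03 Å, in the estimate and in the calculation.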